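I start with what the forecaster could see. It had the structures, the bonds that change, the level, the medium and the question. It had no number from the calculation. I put the same drawing in front of me: `O=[C:6]1[CH2:9][CH2:2][C@@H:4]1c1ccncc1>>O=[C:6]=[CH2:9].c1cc([CH:4]=[CH2:2])ccn1`.

As drawn, from left to right, this step is a [2+2] cycloreversion of a cyclobutanone to a ketene and an alkene.

I read the drawing slowly. The reactant `O=[C:6]1[CH2:9][CH2:2][C@@H:4]1c1ccncc1` has a four-membered ring. Going round it, I meet C6, C9, C2 and C4. C6 bears the carbonyl oxygen. C4 bears the pyridine ring and one hydrogen. C9 and C2 are plain methylene carbons. C6 and C4 are joined, so both groups sit on C4-C6. Two bonds break: C9-C2 and C4-C6. The ring falls into two pieces. C6 and C9 leave as the ketene `[CH2:9]=[C:6]=O`, with C9-C6 rising to a double bond. C2 and C4 leave as the alkene `[CH2:2]=[CH:4]c1ccncc1`, with C2-C4 rising to a double bond.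

Now the forecaster's reasoning. The forecaster reasoned that stretching C4-C6 would put partial radical or charge character on two helpful carbons. It thought the pyridine ring would stabilise that character on C4. It thought C6 could become the central atom of a cumulene. The forecaster mistakenly judged that C9-C2 would have no such help between its two methylene carbons, though the neighbouring carbonyl group can stabilise radical or anionic character on C9. It expected C4-C6 to be the longer bond at the transition state and C9-C2 the shorter one. The forecaster guessed a length for each.

On the energy, the forecaster reasoned that two carbon-carbon single bonds would have to be paid for while the new pi bonds were only partly formed. It thought the pyridyl group would lower that cost. The forecaster guessed a figure for the barrier on those two thoughts.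

On the shape of the path, the forecaster reasoned that one bond would be far along while the other would not. It judged the transition state to be central.

I leave the forecast there and turn to the calculation. I take the bond between the methylene carbons. The optimised ring has C9-C2 at 1.56 Å at the reactant end of the path. The computed structure then has C9-C2 at 2.39 Å at the transition state. The forecast of 2.00 Å for C9-C2 came out 0.39 Å too short.

Now the bond that carries both groups. The ring has C4-C6 at 1.55 Å at the reactant end of the path. The saddle structure of the calculation has C4-C6 at 1.84 Å at the transition state. The forecast of 2.45 Å for C4-C6 came out 0.61 Å too long. I set the two side by side: C4-C6 at the transition state, 1.84 Å, is shorter than C9-C2, 2.39 Å.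

Lengths alone leave me short of a measure of progress, so I want bond orders. Bond orders are Wiberg bond orders in the IAO basis and charges are IAO charges, at B3LYP-D3(BJ)/def2-SVP. The calculation has a bond order of 0.36 for C9-C2 at the transition state and a bond order of 0.51 for C4-C6. In the same structure I read a bond order of 1.39 for C9-C6 and a bond order of 1.27 for C2-C4.

How far has each breaking bond come? C9-C2 stands at 64% of its change in bond order. C4-C6 stands at 44% of its change in bond order. On average the two breaking bonds stand at 54% of their change in bond order. The blind forecast that the transition state would be central holds: the saddle point is central. At the transition state, C9-C2 is further along than C4-C6. I also note a synchronicity of 0.82 at the transition state. Along the path the bonds change in one stage.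

That leaves the energy, and I fix the terms now. Unless something else is named, an energy here is a free energy (harmonic, 1 atm) at ωB97M-V/def2-TZVP on geometries from B3LYP-D3(BJ)/def2-SVP in the gas phase, and a barrier is counted from the reactant at its lowest located minimum. For the whole step the calculation gives a reaction energy in free energy (harmonic, 1 atm) between the separate, relaxed molecules of the two sides at ωB97M-V/def2-TZVP//B3LYP-D3(BJ)/def2-SVP in the gas phase that comes to 8.6 kcal/mol.

How far do continuum models move the climb? Going from the gas phase to a conductor-like polarizable continuum model of acetonitrile at B3LYP-D3(BJ)/def2-SVP, in electronic energy, lowers the barrier, counted from the reactant at its lowest located minimum, by 2.3 kcal/mol. Going from the gas phase to a conductor-like polarizable continuum model of toluene at B3LYP-D3(BJ)/def2-SVP, in electronic energy, lowers the barrier, counted from the reactant at its lowest located minimum, by 1.2 kcal/mol. Going from the gas phase to the SMD (solvation model based on density) continuum model of toluene at B3LYP-D3(BJ)/def2-SVP, in electronic energy, moves the barrier, counted from the reactant at its lowest located minimum, by 0.6 kcal/mol, which counts as about the same.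

Last comes the height of the climb itself, across the functionals. Keeping the structures of the saddle point and of the minima on both sides as B3LYP-D3(BJ)/def2-SVP gave them, the barrier in free energy (harmonic, 1 atm) above the reactant at its lowest located minimum in the gas phase is 50.8 kcal/mol at B3LYP-D3(BJ)/def2-SVP, 51.3 kcal/mol at B3LYP/6-31G(d), 53.4 kcal/mol at M06-2X/6-311+G(d,p), 52.9 kcal/mol at PBE0-D3(BJ)/def2-TZVP and 54.9 kcal/mol at ωB97M-V/def2-TZVP. The blind forecast of 46.0 kcal/mol for the barrier in free energy (harmonic, 1 atm) above the reactant at its lowest located minimum at ωB97M-V/def2-TZVP//B3LYP-D3(BJ)/def2-SVP in the gas phase came out 8.9 kcal/mol too low.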